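`[cH:5]1[cH:10][n:2][n:4][cH:11][n:8]1.[CH2:1]=[CH2:6]>>[CH:5]1=[N:8][C@@H:11]2[N:4]=[N:2][C@H:10]1[CH2:1][CH2:6]2`

`[cH:5]1[cH:10][n:2][n:4][cH:11][n:8]1.CC(=O)N[CH:6]=[CH2:1]>>CC(=O)N[C@H:6]1[C@@H:11]2[N:4]=[N:2][C@@H:10]([CH:5]=[N:8]2)[CH2:1]1`

Each of the two reactions drawn here, read from left to right, is a Diels-Alder reaction of an azine with an alkene or allene.

The single change between the two structures is the group on C6: the hydrogen member has a hydrogen atom there, and its alkene is ethylene, while the acetamido member has an acetamido group, bound to C6 through the amide nitrogen. The azine is the same molecule in both members, a six-membered ring of three carbon and three nitrogen atoms, two of the nitrogen atoms being adjacent. Around this ring the atoms run C5, C10, N2, N4, C11, N8, which places C10 and C11 opposite each other. In both members the alkene adds across these two ring carbons. Two new bonds form: C10-C1 and C11-C6. No drawn bond breaks. C1-C6 drops to a single bond. In the ring, C10-N2, N4-C11, C5-C10 and C11-N8 each drop to a single bond. N2-N4 rises to a double bond, and C5-N8 rises to a double bond. The changed group sits directly on a reacting atom: C6 gains the bond to C11. Each product is bicyclic, with C10 and C11 as bridgeheads linked by three two-atom bridges: C1-C6, N2-N4 and C5-N8. In the product of the acetamido member, the acetamido group stands on C6, next to the bridgehead C11.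

Both media are asked on one set of geometries, optimised in the gas phase; a gap is called only where it is larger than 1.0 kcal/mol; a barrier means, for both members, the height above the separated molecules; electronic energy and the level B3LYP-D3(BJ)/def2-SVP hold for every barrier here. In the gas phase, the hydrogen member has a barrier of 14.9 kcal/mol and the acetamido member one of 16.4 kcal/mol; between the two lies a gap of 1.5 kcal/mol, the hydrogen member being the lower. In a conductor-like polarizable continuum model of toluene the barrier is 14.9 kcal/mol for the hydrogen member and 16.4 kcal/mol for the acetamido member; the gap is 1.5 kcal/mol, and the lower barrier is the hydrogen member's. From the gas phase to the conductor-like model of toluene the hydrogen member's barrier moves by 0.0 kcal/mol and the acetamido member's by 0.0 kcal/mol; the gap, the acetamido member's barrier less the hydrogen member's, stays at +1.5 kcal/mol: no move, to the tenth. Among 406 counted pairs that 314 reactions of the class form, the median size of a barrier's move is 0.5 kcal/mol, that of a gap's move 0.3 kcal/mol; 0.7 kcal/mol or less holds for eight of ten gaps; among the 254 pairs with a called gap in the gas phase the order is the same in the conductor-like model of toluene for 222, the other way round for none and too close to call for 32; this pair is one of those counted. When a further pair of the class is taken up, the gap in the gas phase carries over to the conductor-like model of toluene as it is, within 0.7 kcal/mol in eight cases of ten; a barrier by itself moves by 0.5 kcal/mol in the median, more than a gap (0.3 kcal/mol) but less than twice as far; the 0.7 kcal/mol comes from the spread of the gaps' moves and holds nothing of the error of the continuum model. This pair's gap moves by 0.0 kcal/mol, within the 0.7 kcal/mol that eight of ten keep; the hydrogen member has the lower barrier in the gas phase and in the conductor-like model of toluene alike: the order holds.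

How often such an estimate holds was counted on some computed cases of the class; for further cases it may hold less often.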